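`C/[CH:6]=[CH:8]\N=[C:1](\N)[N:4](C)C`

The reacting atoms C1, N4, C6 and C8 form a ring of four atoms at the transition state. In the reactant `C/[CH:6]=[CH:8]\N=[C:1](\N)[N:4](C)C`, C1 is the carbon that carries the amino group, the dimethylamino nitrogen N4 and the double bond to the linking nitrogen. That linking nitrogen is bonded to C8, and C8 is joined by a double bond to C6, which bears a methyl group. In the product `C[CH:6]([CH:8]1N=[C:1]1N)[N:4](C)C`, C8 is bonded to C1, so C1, C8 and the linking nitrogen make up a three-membered ring as drawn. The dimethylamino group now stands on C6, outside that ring.

Reading the two structures against each other gives the list of changes. C1-C8 forms. N4-C6 forms. N4-C1 breaks. C8-C6 drops to a single bond. The dimethylamino group thus moves from one carbon to another within the same step in which the small ring closes.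

Three questions remain open. How high is the barrier for this rearrangement? Where on the path does the transition state lie? Do the closing of the ring and the release of N4 from C1 run side by side, or one after the other?

Two conventions are needed for the walk along the path. For the energies, the level is B3LYP-D3(BJ)/def2-SVP in the gas phase and the energies are given in electronic energy, unless something else is named; a barrier is counted from the minimum at the reactant end of the path. For the bonds, bond orders are Wiberg bond orders in the IAO basis.

The walk starts near the reactant end of the stretch, and the things to look at there are the distance between the two carbons that are to be joined, the distance from N4 to its new partner C6, and the state of the bond that N4 still has to C1. In the computed path, 2% into the stretch of the path in which the bonds change, the electronic energy at B3LYP-D3(BJ)/def2-SVP in the gas phase stands at 41.3 kcal/mol above the minimum at the reactant end of the path; C1-C8 is 2.10 Å long (bond order 0.06), N4-C6 is 2.75 Å long (0.01), N4-C1 is 1.42 Å long (1.01).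

The next matter is the top of the path. According to the calculation, the transition state lies at 50% of the stretch of the path in which the bonds change. The climb to it comes out as a barrier of 90.8 kcal/mol in electronic energy above the minimum at the reactant end of the path at B3LYP-D3(BJ)/def2-SVP in the gas phase. A single-point energy on the same geometries gives a barrier of 88.1 kcal/mol in electronic energy above the minimum at the reactant end of the path at ωB97M-V/def2-TZVP//B3LYP-D3(BJ)/def2-SVP in the gas phase.

Beyond the top, the same three contacts are worth a second look, now with attention to what remains between N4 and C1 and to what has been built between the two carbons and between N4 and C6. On the product side, 76% into the stretch of the path in which the bonds change, the electronic energy at B3LYP-D3(BJ)/def2-SVP in the gas phase stands at 68.1 kcal/mol above the minimum at the reactant end of the path; C1-C8 is 1.46 Å long (bond order 0.92), N4-C6 is 1.65 Å long (0.87), N4-C1 is 1.77 Å long (0.46).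

What remains is the question of sequence for ring closure and departure of the dimethylamino nitrogen. How does the breaking bond stand relative to the new carbon-carbon bond over the whole course? The bond orders followed from end to end show that along the path N4-C1 lags behind C1-C8.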